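`C/[CH:6]=[CH:9]\N.C#[C:7][C:8](C)=O>>C#[C:7][CH:6](C)[CH:9](N)[C:8](C)=O`

Read off the drawing, three bonds form or break: C8-C9 forms, C7-C6 forms, and C8-C7 breaks. One molecule is a methyl ketone whose carbonyl carbon carries a terminal alkyne; the other is an alkene with a methyl group at one end and an amino group at the other. The alkynyl and acetyl groups end up on neighbouring carbons of the former alkene.

To name the two, partner A is `C#[C:7][C:8](C)=O`, which bears C7 and C8, and partner B is `C/[CH:6]=[CH:9]\N`, which bears C6 and C9.

For the starting carbons of the alkene and the ketone, the reactant end of the path is one complex in which the two partners lie side by side.

Atom by atom, the IAO charge, at B3LYP-D3(BJ)/def2-SVP, in e at the reactant end of the path, then at the transition state, then at the product end: C8 0.38, 0.31, 0.37; C7 -0.06, -0.10, -0.03; C6 -0.23, 0.04, -0.11; C9 -0.04, -0.06, -0.03.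

C6 is the alkene carbon that bears the methyl group and receives the alkynyl carbon. In the calculation, C6 is more positive at the transition state than at either end of the path: by 0.27 e than at the reactant end, by 0.15 e than at the product end.

Once more in the order reactant end of the path, transition state, product end, the bonds that change have these Wiberg orders (IAO basis, at B3LYP-D3(BJ)/def2-SVP): C8-C9 0.01, 0.68, 0.94; C7-C6 0.00, 0.39, 1.05; C8-C7 1.04, 0.74, 0.00; C9-C6 1.77, 1.09, 0.93.

C8 is the carbonyl carbon, C9 the alkene carbon next to the amino group, C7 the alkyne carbon attached to the carbonyl group. Among these bonds, at the transition state C8-C9, which forms, has gone through 72% of its change in bond order, the most among the bonds that form or break, and C8-C7, which breaks, through 29%, the least.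

The transition state has a single imaginary frequency of 752i cm-1; of the stretching of the three forming and breaking bonds in that mode C7-C6 makes up the largest share, 43%.

The reacting atoms C6, C7, C8 and C9 form a ring of four atoms at the transition state. For the two molecules bent into that ring, to reach its shape at the transition state partner A needs 35.8 kcal/mol of electronic energy and partner B 26.3 kcal/mol at B3LYP-D3(BJ)/def2-SVP in the gas phase: the larger part of the distortion is partner A's. The alkene and the ketone in those shapes show an electronic interaction energy of -9.1 kcal/mol between the two distorted partners at the transition state at B3LYP-D3(BJ)/def2-SVP in the gas phase.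

The Wiberg orders of an atom's own changing bonds, summed at the reactant end of the path, then at the transition state, then at the product end: C6 (C7-C6 and C9-C6): 1.77, 1.48, 1.98, with its lowest value at the transition state.

Where a labelled carbon or hydrogen atom with two or more changing bonds is more positive at the transition state than at either end of the path, the sum of these bonds' orders is lowest at the transition state, by 0.10 or more against both ends, in 84 of every 100 such atoms in the steps computed for this set as this one was, neither lowest nor highest by that much in 15, and highest in 1; C6 belongs to the 84 with the lowest sum at the transition state.

For the insertion of the alkene carbons into the bond between carbonyl and alkyne, the computed path has a barrier of 56.3 kcal/mol in electronic energy above the separated molecules at ωB97M-V/def2-TZVP//B3LYP-D3(BJ)/def2-SVP in the gas phase.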